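`C[C:8](=[O:6])[C:9](C)(O)[O:3]N`

A: Start with the ring in which everything happens: four atoms, C8, O6, C9 and O3. In the reactant `C[C:8](=[O:6])[C:9](C)(O)[O:3]N` the ring is open on two sides. C8 carries a methyl group and the carbonyl oxygen O6. Its neighbour C9 carries a methyl group, a hydroxyl group and O3, and O3 bears the amino group.

B: And the product?

A: `C[C:8]1([O:3]N)[O:6][C:9]1(C)O` is a three-membered ring of C8, O6 and C9. O3, with its nitrogen still attached, now stands on C8, and the hydroxyl group has stayed on C9.

B: So the list of changes can be read off the drawings. C9-O3 breaks. C8-O3 forms. C9-O6 forms, and that closes the small ring. C8-O6 drops to a single bond.

A: Yes. The carbon-carbon link between C8 and C9 is there on both sides, so O3 moves from one carbon to its neighbour while O6 bridges across to the carbon that O3 leaves.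

B: Then the open questions. Do the three bonds change one after the other, and in which sequence? Where on the path does the transition state lie? How high is it?

A: Conventions before any number: the level is B3LYP-D3(BJ)/def2-SVP in the gas phase and the energies are given in electronic energy, unless something else is named; a barrier is counted from the minimum at the reactant end of the path. Also, the bond orders are of Wiberg's kind, in the IAO basis and the charges are IAO charges.

B: Take the reactant end. What I want to see there is how O3 is held by C9, and how distant the two atom pairs are that will become bonded.

A: The calculation gives that at 1% of the stretch of the path in which the bonds change the electronic energy at B3LYP-D3(BJ)/def2-SVP in the gas phase is 11.5 kcal/mol above the minimum at the reactant end of the path, with C8-O3 at 2.22 Å (bond order 0.06), C9-O6 at 2.37 Å (0.06), C9-O3 at 1.50 Å (0.83).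

B: Now the sequence. Which of the two events at C9 comes earlier, the departure of O3 or the arrival of O6?

A: According to the calculation, along the path C9-O3 changes before C9-O6.

B: And the shift of O3 itself: is the old bond given up as the new one is made, or is there an order?

A: There is an order: along the path C9-O3 changes before C8-O3. For the two new bonds, along the path C8-O3 changes before C9-O6.

B: Three events in a row, then. Does the path pause anywhere between them?

A: The calculation finds that the path has a single stage.

B: Where does the top stand within that stretch?

A: By the calculation, the transition state comes at 54% of the stretch of the path in which the bonds change.

B: And its height?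

A: The climb comes out as a barrier of 57.1 kcal/mol in electronic energy above the minimum at the reactant end of the path at B3LYP-D3(BJ)/def2-SVP in the gas phase. With the second functional on the same geometries the calculation gives a barrier of 59.3 kcal/mol in electronic energy above the minimum at the reactant end of the path at ωB97M-V/def2-TZVP//B3LYP-D3(BJ)/def2-SVP in the gas phase.

B: Then go to the product end of the stretch. What to look at there is the three-membered ring: the closing bond from O6 to C9, the new hold of C8 on O3, and what remains between O3 and its former carbon.

A: For that end the calculation finds that at 100% of the stretch of the path in which the bonds change the electronic energy at B3LYP-D3(BJ)/def2-SVP in the gas phase is 31.3 kcal/mol above the minimum at the reactant end of the path, with C8-O3 at 1.41 Å (bond order 0.91), C9-O6 at 1.58 Å (0.77), C9-O3 at 2.44 Å (0.03).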